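The bonds to make and break stand in `FC(F)(F)[N:1]=[C:5]=[N:10]C(F)(F)F.[O:3]=[CH:2][OH:7]>>FC(F)(F)[NH:1]/[C:5](=[N:10]/C(F)(F)F)[O:3][CH:2]=[O:7]`: N1-H7 and C5-O3 form, and O7-H7 breaks. The step drawn here, read from left to right, is an addition of a carboxylic acid to a carbodiimide over a ring of six, giving the O-acylisourea. The carbodiimide is a chain of three atoms, N1, C5 and N10, with C5 in the middle, doubly bonded to each nitrogen. N1 and N10 each carry a trifluoromethyl group, and C5 carries nothing beyond the two nitrogens, which makes the two ends of the chain alike as drawn. The other molecule is formic acid: C2 bears one hydrogen, a double bond to O3 and a single bond to O7, and O7 holds H7. Within the acid, O3-C2 drops to a single bond and C2-O7 rises to a double bond. On the carbodiimide side, N1-C5 drops to a single bond. In the product N1 bears the former H7, its trifluoromethyl group and C5, while C5 bears N1, N10 and O3, and O3 links C5 to the formyl carbon C2, which now has O7 as its carbonyl oxygen. Gas phase, electronic energies, barriers from the separated molecules; the geometries come from B3LYP-D3(BJ)/def2-SVP. From B3LYP/def2-SVP to B3LYP-D3(BJ)/def2-SVP this step's barrier goes from 7.1 kcal/mol to 2.6 kcal/mol: by -4.5 kcal/mol. The moves of 53 steps computed alike in its class have the median -4.8 kcal/mol; eight of ten moves range from -5.6 kcal/mol to -4.3 kcal/mol: this step lies inside that span. On a next step computed alike the B3LYP/def2-SVP barrier and the class's median together estimate the barrier that B3LYP-D3(BJ)/def2-SVP would give, allowance 0.8 kcal/mol: for eight of ten or more of the counted steps the allowance was enough. By themselves this step's two barriers differ by 4.5 kcal/mol; with the median added the sum reads 2.3 kcal/mol and misses by 0.3 kcal/mol: within the allowance. The 53 steps counted do not include this step.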